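Which bonds have to be made and broken in the step `C[SiH:5](C)[CH2:4][C:7](C(F)F)=[O:3]>>C[SiH:5](C)[O:3][C:7](C(F)F)=[CH2:4]`, and what are the molecules on its two sides? Si5-O3 has to be made and Si5-C4 has to be broken. As drawn, from left to right, this step is a 1,3-shift of a silyl group from carbon to oxygen. The reactant is a ketone: C7 carries a double bond to O3, a difluoromethyl group and the methylene carbon C4. C4 links C7 to Si5, and Si5 bears two methyl groups and one hydrogen. Read along the reacting atoms, the reactant is the open chain Si5, C4, C7, O3. The product is a silyl enol ether, with the open chain C4, C7, O3, Si5. Here Si5 is bonded to O3, and C4 is a terminal methylene group with no bond to silicon. C7-O3 drops to a single bond, and C4-C7 rises to a double bond. Reaction energies are differences between the reactant and the product, each at its lowest located minimum; the energies are electronic, in the gas phase; both levels are run on one set of geometries, from B3LYP-D3(BJ)/def2-SVP. This step's reaction energy reads -9.0 kcal/mol at B3LYP-D3(BJ)/def2-SVP and -11.2 kcal/mol at B3LYP-D3(BJ)/def2-TZVP; the shift is -2.2 kcal/mol. For this class (203 counted steps), the median shift is -2.5 kcal/mol, with eight of ten between -3.3 kcal/mol and -1.8 kcal/mol; this step, one of those counted, lies inside that span. For a further step in this class, the estimate of the reaction energy at B3LYP-D3(BJ)/def2-TZVP is the value at B3LYP-D3(BJ)/def2-SVP less 2.5 kcal/mol, allowing 0.8 kcal/mol, as far as that span reaches from the median; such a margin covers the move from one level to the other and says nothing of the error left at the second. Applied to this step, the rule turns -9.0 kcal/mol into -11.5 kcal/mol (less 2.5 kcal/mol); the calculation at B3LYP-D3(BJ)/def2-TZVP has -11.2 kcal/mol; the difference, 0.3 kcal/mol, is inside the margin.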